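Start with the bonds that have to be made and broken in `CO[C:4]1=[C:1](c2ccccn2)[CH2:8][N:7]=[N:6][CH2:3]1>>CO[C:4]([C:1](c1ccccn1)=[CH2:8])=[CH2:3].[N:7]#[N:6]`: C8-N7 and C3-N6 are the two that break. As drawn, from left to right, this step is a retro-Diels-Alder loss of dinitrogen from a 3,6-dihydropyridazine to a diene.

The reactant `CO[C:4]1=[C:1](c2ccccn2)[CH2:8][N:7]=[N:6][CH2:3]1` is a six-membered ring of four carbons and two nitrogens. Going round it, C4 is double-bonded to C1, C1 is joined to the methylene carbon C8, and C8 is joined to N7. N7 is double-bonded to N6, N6 is joined to the methylene carbon C3, and C3 is joined back to C4. C8 and C3 each bear two hydrogens, while N6 and N7 bear neither a hydrogen nor a substituent. C4 bears a methoxy group, its oxygen joined directly to the ring carbon. C1 bears a pyridine ring, attached through the pyridine carbon next to the pyridine nitrogen. The two substituents stand on the two ends of the ring's carbon-carbon double bond. C8 has the pyridine-bearing carbon as its neighbour and C3 has the methoxy-bearing carbon, so the two carbon-nitrogen bonds that break differ as drawn.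

All six ring bonds of the reactant change: two break and four change their order. N6 and N7 leave as one molecule, dinitrogen, `[N:7]#[N:6]`, and N6-N7 rises to a triple bond. In the carbon part, C8-C1 rises to a double bond, C4-C3 rises to a double bond, and C1-C4 drops to a single bond. The pyridine ring and the methoxy group take part in none of these bond changes. The new molecule `[CH2:3]=[C:4](OC)[C:1](=[CH2:8])c1ccccn1` is an open-chain diene whose terminal methylene carbons are C8 and C3, with the pyridine ring on C1 and the methoxy group on C4.

Both barriers are electronic energies in the gas phase, counted from the reactant at its lowest located minimum, on geometries from B3LYP-D3(BJ)/def2-SVP. At B3LYP-D3(BJ)/def2-SVP this step's barrier is 10.5 kcal/mol, at B3LYP-D3(BJ)/def2-TZVP 8.9 kcal/mol: a move by -1.6 kcal/mol. Of its class 326 steps are computed alike: for them that move has a median of -1.7 kcal/mol, and eight of ten lie between -2.0 kcal/mol and -1.2 kcal/mol: this step lies inside that span. The barrier at B3LYP-D3(BJ)/def2-SVP with the class's median added came within 0.5 kcal/mol of the barrier at B3LYP-D3(BJ)/def2-TZVP in eight of ten or more of these steps: allow for as much on a next step of the class. For this step too the sum came within the allowance: 8.8 kcal/mol, 0.1 kcal/mol from its barrier at B3LYP-D3(BJ)/def2-TZVP.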